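On seeing `CC(C)(N)C(O)C=O` beside `CC(C)(N)C(=O)CO`, the forecaster thought of an internal redox isomerization in which two hydrogens move at once. As drawn, the step is `CC(C)(N)[CH:5]([OH:7])[CH:2]=[O:1]>>CC(C)(N)[C:5](=[O:7])[CH2:2][OH:1]`. H5 sits on C5 in the reactant and on C2 in the product. H7 sits on O7 in the reactant and on O1 in the product. C5-H5 breaks and C2-H5 forms. O7-H7 breaks and O1-H7 forms. C5-O7 rises to a double bond, and C2-O1 drops to a single bond.

The forecaster pictured H5 leaving C5 as a hydride-like atom that would have to bridge C5 and C2 on its way across. It reasoned that H7 would be carried from O7 to O1 as a proton in the same event. The forecaster judged that such a shift should be costly when nothing assists it, so the barrier was expected to be large. The forecaster argued that the energy released on going to the ketone should pull the saddle point toward the reactant side, but it reasoned that the reorganization of both hydrogens would keep it in the middle. The transition state was accordingly expected to be central. The forecaster pictured H5 roughly midway between the two carbons, and it expected H5 to stay somewhat closer to C5. The forecaster likewise pictured H7 roughly midway between the two oxygens, and it expected H7 to stay somewhat closer to O7.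

In the optimised saddle point the reacting atoms form a ring of six atoms, and the structure has a single imaginary frequency of 1007i cm-1. The hydrogen on carbon comes up for inspection at its new bond: the calculation finds C2-H5 measuring 1.32 Å at the transition state, beside C2-H5 measuring 1.11 Å at the product end of the path. For this distance, the blind forecast of 1.42 Å for C2-H5 at the transition state was 0.10 Å too long, which counts as a hit. The bond that H5 gives up appears as C5-H5 measuring 1.56 Å, against C5-H5 measuring 1.11 Å at the reactant end of the path. H5 is thus closer to C2 at the transition state, so the guess that it would stay somewhat closer to C5 does not hold. Turning to the hydrogen on oxygen, the same geometry has O7-H7 measuring 1.07 Å at the transition state, set against O7-H7 measuring 0.97 Å at the reactant end of the path. The blind forecast of 1.18 Å for O7-H7 at the transition state was 0.11 Å too long, which counts as a hit. Its new partner stands off, with O1-H7 measuring 1.53 Å. H7 is thus closer to O7, as expected, but further from midway than the forecaster pictured.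

How far each bond has come is counted in bond orders; the charges are IAO charges and the bond orders are of Wiberg's kind, in the IAO basis, at B3LYP-D3(BJ)/def2-SVP. For the hydrogen on carbon, C5-H5 stands at 67% of its change in bond order at the transition state, and C2-H5 stands at 55% of its change in bond order. For the hydrogen on oxygen, O7-H7 stands at 27% of its change in bond order, and O1-H7 stands at 25% of its change in bond order. Over the whole set, on average the four forming and breaking bonds stand at 44% of their change in bond order. On the place of the saddle point along the path, the blind forecast that the transition state would be central holds: the saddle point is central.

The height of the climb remains. For the energies, the level is ωB97M-V/def2-TZVP//B3LYP-D3(BJ)/def2-SVP in the gas phase and the energies are given in electronic energy, unless something else is named; a barrier is counted from the minimum at the reactant end of the path. The step has a reaction energy of -2.2 kcal/mol in electronic energy between the minima at the two ends of the path at ωB97M-V/def2-TZVP//B3LYP-D3(BJ)/def2-SVP in the gas phase. Reaching the saddle point costs a 41.5 kcal/mol barrier in electronic energy above the minimum at the reactant end of the path at ωB97M-V/def2-TZVP//B3LYP-D3(BJ)/def2-SVP in the gas phase. Against that value, the blind forecast of 45.0 kcal/mol for the barrier in electronic energy above the minimum at the reactant end of the path at ωB97M-V/def2-TZVP//B3LYP-D3(BJ)/def2-SVP in the gas phase was 3.5 kcal/mol too high.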